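Let us put the step on the board: `C[CH:6]=[N+:7]=[N-:4].CC1(C)CC(C)(C)[C:5]1=[S:9]>>CC1(C)CC(C)(C)[C:5]12[N:4]=[N:7][C@@H:6](C)[S:9]2`. Two bonds have to be made, C6-S9 and N4-C5. No bond is drawn as breaking outright. S9-C5 drops to a single bond, and C6-N7 drops to a single bond. As drawn, from left to right, this step is a 1,3-dipolar cycloaddition of a diazo compound to a thiocarbonyl group. Now we look at the two molecules. C5 is the thiocarbonyl carbon of a four-membered ring, and both of its ring neighbours carry two methyl groups. C6 carries one methyl group and one hydrogen, N7 bears the formal positive charge and N4 the formal negative one. In the product, C6, S9, C5, N4 and N7 make up a ring of five atoms, and C5 belongs to two rings.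

So we ask two things. How high is the saddle point between these two molecules? And when we say "the barrier", which number do we mean, when one saddle point can be quoted as several numbers, all of them correct?

We need common ground for the numbers: what follows is electronic energy at ωB97M-V/def2-TZVP on geometries from B3LYP-D3(BJ)/def2-SVP in the gas phase wherever nothing else is named, with each barrier counted from the separated molecules. We begin with the bare surface, where the calculation finds a barrier in electronic energy above the separated molecules at ωB97M-V/def2-TZVP//B3LYP-D3(BJ)/def2-SVP in the gas phase that comes to 5.2 kcal/mol. Now we bring in the zero-point motion of the vibrations, and the saddle point stands at a barrier in electronic energy with zero-point energy above the separated molecules at ωB97M-V/def2-TZVP//B3LYP-D3(BJ)/def2-SVP in the gas phase that comes to 6.8 kcal/mol. Thermal terms take us on to a barrier in enthalpy above the separated molecules at ωB97M-V/def2-TZVP//B3LYP-D3(BJ)/def2-SVP in the gas phase that comes to 5.9 kcal/mol. Beside that we note that going from electronic energy to enthalpy at B3LYP-D3(BJ)/def2-SVP in the gas phase moves the barrier, counted from the separated molecules, by 0.7 kcal/mol, which counts as about the same.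

Then comes the quantity that enters a rate. The free energy of activation is the difference in Gibbs free energy between the saddle point and the separated reactants in their standard state. Let us write the shift on the board: going from electronic energy to free energy (harmonic, 1 atm) at B3LYP-D3(BJ)/def2-SVP in the gas phase raises the barrier, counted from the separated molecules, by 15.0 kcal/mol. The saddle point now carries a barrier in free energy (harmonic, 1 atm) above the separated molecules at ωB97M-V/def2-TZVP//B3LYP-D3(BJ)/def2-SVP in the gas phase that comes to 20.2 kcal/mol. We turn to the low modes, and we write a barrier in free energy (low modes after Grimme, 1 atm) above the separated molecules at ωB97M-V/def2-TZVP//B3LYP-D3(BJ)/def2-SVP in the gas phase that comes to 20.2 kcal/mol. The standard state remains to be changed. One column on the board now carries a barrier in free energy (harmonic, 1 M) above the separated molecules at ωB97M-V/def2-TZVP//B3LYP-D3(BJ)/def2-SVP in the gas phase that comes to 18.3 kcal/mol. The other column carries a barrier in free energy (low modes after Grimme, 1 M) above the separated molecules at ωB97M-V/def2-TZVP//B3LYP-D3(BJ)/def2-SVP in the gas phase that comes to 18.3 kcal/mol.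

Where does the step lead? The path has a -24.7 kcal/mol reaction energy in electronic energy between the minima at the two ends of the path at B3LYP-D3(BJ)/def2-SVP in the gas phase. The path also has a -32.5 kcal/mol reaction energy in electronic energy between the minima at the two ends of the path at ωB97M-V/def2-TZVP//B3LYP-D3(BJ)/def2-SVP in the gas phase.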